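`Br[C:1]#[N+:8][O-:9].CC(=O)[C:2]1=[CH:3]C(=O)C=CC1=O`

Let us start with what stands on the board. The dipole in all four members is bromonitrile oxide, `[O-:9][N+:8]#[C:1]Br`: bromine on C1, then N8, then O9 at the far end. Its partner is a six-membered ring with two ketone carbonyls and two carbon-carbon double bonds, and the one that reacts joins C3 and C2. C3 carries a hydrogen. C2 carries the group that varies, and each of these two carbons has a ring carbonyl as its neighbour.

Here is the reaction for one member: `Br[C:1]#[N+:8][O-:9].CC(=O)[C:2]1=[CH:3]C(=O)C=CC1=O>>CC(=O)[C@:2]12C(=O)C=CC(=O)[C@H:3]1[C:1](Br)=[N:8][O:9]2`. C1 goes to C3 and O9 goes to C2. Two bonds form, C1-C3 and O9-C2, C3-C2 drops to a single bond, C1-N8 drops from a triple to a double bond, and nothing breaks outright. In every member the reacting atoms form a ring of five atoms at the transition state. In the product, C2 is bonded to O9, to C3, to a ring carbonyl carbon and to its group.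

Now what differs. The acetyl member has `CC(=O)[C:2]1=[CH:3]C(=O)C=CC1=O`, with a carbon on C2 that carries its own carbonyl and a methyl group. The chloro member has `O=C1C=CC(=O)[C:2](Cl)=[CH:3]1`, the fluoro member has `O=C1C=CC(=O)[C:2](F)=[CH:3]1` and the bromo member has `O=C1C=CC(=O)[C:2](Br)=[CH:3]1`, each with a halogen atom bonded straight to C2. We have two groups as drawn: one member attached through carbon, three through a halogen. In all four, the group sits on the atom that O9 has to reach, one bond away from C3.

What would one guess from these drawings alone? The forecaster reasoned that the filled orbital of the dipole would feed the empty orbital of the quinone. It thought that anything lowering that empty orbital should lower the barrier. The forecaster expected that the acetyl carbonyl would extend the conjugated system and lower the empty orbital substantially. It judged that acetyl would have the lowest barrier of the four. The forecaster reasoned that fluorine would pull hardest through its bonds but would give back most through its lone pairs. It thought that bromine would give back least and would be the most polarizable, with chlorine in between. The forecaster expected that the barriers would rise from acetyl through bromo and chloro to fluoro, and that the three halogens would lie close together.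

Time for the energies. Unless something else is named, an energy here is an electronic energy at ωB97M-V/def2-TZVP on geometries from B3LYP-D3(BJ)/def2-SVP in the gas phase, and a barrier is counted from the separated molecules. As for the four climbs, the blind forecast that the barriers would rise in the order the acetyl member, the bromo member, the chloro member and the fluoro member holds as far as the calculation tells them apart: in rising order of the barrier in electronic energy above the separated molecules at ωB97M-V/def2-TZVP//B3LYP-D3(BJ)/def2-SVP in the gas phase: the acetyl member, 3.3 kcal/mol; the bromo member, 7.9 kcal/mol, and the chloro member, 8.0 kcal/mol, and the fluoro member, 8.0 kcal/mol, about the same. Across the series we have a range of 4.7 kcal/mol between the lowest and the highest value of the barrier in electronic energy above the separated molecules at ωB97M-V/def2-TZVP//B3LYP-D3(BJ)/def2-SVP in the gas phase in the series.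

We also have a second set of barriers. Here we note a barrier of -1.9 kcal/mol in electronic energy above the separated molecules at B3LYP-D3(BJ)/def2-SVP in the gas phase for the acetyl member. The series spans a range of 5.0 kcal/mol between the lowest and the highest value of the barrier in electronic energy above the separated molecules at B3LYP-D3(BJ)/def2-SVP in the gas phase in the series.

What else changes from member to member? Take the reaction energy. In rising order of the reaction energy in electronic energy between the separate, relaxed molecules of the two sides at ωB97M-V/def2-TZVP//B3LYP-D3(BJ)/def2-SVP in the gas phase: the fluoro member, -53.9 kcal/mol; the acetyl member, -50.8 kcal/mol; the chloro member, -48.6 kcal/mol, and the bromo member, -48.4 kcal/mol, about the same.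

Next, the geometry of the saddle point. We write up C1-C3 measuring 2.17 Å at the transition state of the acetyl member and C1-C3 measuring 2.16 Å at the transition state of the chloro member. Beside these go C1-C3 measuring 2.20 Å at the transition state of the fluoro member and C1-C3 measuring 2.15 Å at the transition state of the bromo member. The transition state is early in all four members.

How far have the new bonds come? The bond orders are of Wiberg's kind, in the IAO basis and the charges are IAO charges, at B3LYP-D3(BJ)/def2-SVP. C1-C3 has made 30% of its change in bond order at the transition state of the acetyl member, and O9-C2 has made 18% of its change in bond order. For the halogen with the widest C1-C3 gap on the board, C1-C3 has made 29% of its change in bond order at the transition state of the fluoro member, and O9-C2 has made 19% of its change in bond order.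

Now the two ring carbons that receive the dipole. In rising order of the charge on C2 at the transition state: the bromo member, -0.08 e, and the acetyl member, -0.06 e, about the same; the chloro member, -0.02 e; the fluoro member, 0.29 e. In rising order of the charge on C3 at the transition state: the fluoro member, -0.23 e; the bromo member, -0.19 e, and the chloro member, -0.19 e, about the same; the acetyl member, -0.15 e.

Last, the oxygen end of the dipole. We write up O9 with a charge of -0.27 e at the transition state of the acetyl member and O9 with a charge of -0.28 e at the transition state of the chloro member. Beside them go O9 with a charge of -0.29 e at the transition state of the fluoro member and O9 with a charge of -0.27 e at the transition state of the bromo member.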